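The diene `[CH2:2]=[CH:4]/[CH:6]=[CH:9]/C#N` carries a cyano group on C9, one of its two reacting termini, while the other terminus, C2, is an unsubstituted methylene end. In the alkene `C/[CH:7]=[CH:8]/C#N` a methyl group sits on C7 and a cyano group on C8. As drawn, C2-C7 forms and C9-C8 forms. C2-C4, C6-C9 and C7-C8 drop to single bonds, C4-C6 rises to a double bond, and a cyclohexene results, `C[C@H]1CC=C[C@@H](C#N)[C@@H]1C#N`, with the two cyano groups on neighbouring ring carbons. The reacting atoms make up a ring of six at the transition state, which is the exo one.

From the structures alone, the forecaster reasoned that a cyano group on each partner leaves the pair without a complement of donor and acceptor. It reasoned that the methyl group on C7 enriches the alkene slightly but also adds bulk at a forming bond. The barrier was therefore expected to lie above that of an unsubstituted diene and alkene. For the reaction energy, the forecaster argued that trading two pi bonds for two sigma bonds should release much energy. It thought that this release would be trimmed by the lost conjugation of the cyano group with the diene and by the adjacent substituents of the product.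

A convention comes before any value: barriers are counted from the separated molecules; unless something else is named they are given in electronic energy, in the gas phase, at ωB97M-V/def2-TZVP//B3LYP-D3(BJ)/def2-SVP. For this saddle point the calculation gives a barrier of 21.9 kcal/mol in electronic energy above the separated molecules at ωB97M-V/def2-TZVP//B3LYP-D3(BJ)/def2-SVP in the gas phase. On the height of the climb, the blind forecast of 26.0 kcal/mol for the barrier in electronic energy above the separated molecules at ωB97M-V/def2-TZVP//B3LYP-D3(BJ)/def2-SVP in the gas phase came out 4.1 kcal/mol too high. The blind forecast of -36.0 kcal/mol for the reaction energy in electronic energy between the separate, relaxed molecules of the two sides at ωB97M-V/def2-TZVP//B3LYP-D3(BJ)/def2-SVP in the gas phase came out 4.3 kcal/mol too high.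

The same saddle point can be quoted from another starting point. The two partners form a complex on their way to the saddle point, and from there the computed value is a barrier of 25.7 kcal/mol in electronic energy above the complex of the two partners at ωB97M-V/def2-TZVP//B3LYP-D3(BJ)/def2-SVP in the gas phase. At the level of the geometries, counted from the complex of the two partners the barrier in electronic energy at B3LYP-D3(BJ)/def2-SVP in the gas phase is 5.6 kcal/mol higher than counted from the separated molecules. One caution: in a basis of this size each partner borrows the other's basis functions once the two are close, which lowers the complex and the transition state by a few kcal/mol against the separated molecules (basis-set superposition).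

The level of theory is the remaining variable. Keeping the structures of the saddle point and of the minima on both sides as B3LYP-D3(BJ)/def2-SVP gave them, the barrier in electronic energy above the separated molecules in the gas phase is 15.5 kcal/mol at B3LYP-D3(BJ)/def2-SVP, 18.9 kcal/mol at B3LYP-D3(BJ)/def2-TZVP, 20.7 kcal/mol at M06-2X/def2-TZVP and 21.9 kcal/mol at ωB97M-V/def2-TZVP. Against the geometry's own level, going from B3LYP-D3(BJ)/def2-SVP to B3LYP-D3(BJ)/def2-TZVP//B3LYP-D3(BJ)/def2-SVP, in electronic energy in the gas phase, raises the barrier, counted from the separated molecules, by 3.4 kcal/mol. With the other functional, going from B3LYP-D3(BJ)/def2-SVP to M06-2X/def2-TZVP//B3LYP-D3(BJ)/def2-SVP, in electronic energy in the gas phase, raises the barrier, counted from the separated molecules, by 5.2 kcal/mol.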